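`CN(C)C(=O)[C:8]1=[CH:6][C@@H:9]([SiH3:5])[CH:3]=[CH:2]1`

A: Si5-C3 has to form and Si5-C9 has to break in `CN(C)C(=O)[C:8]1=[CH:6][C@@H:9]([SiH3:5])[CH:3]=[CH:2]1>>CN(C)C(=O)[C:8]1=[CH:2][C@H:3]([SiH3:5])[CH:9]=[CH:6]1`.

B: What is Si5 attached to as drawn?

A: Si5 is the silicon of a silyl group, and in the reactant it stands on C9, the one saturated carbon of a five-membered ring. C9 also carries a hydrogen.

B: And the rest of the ring?

A: Going round from C9, the ring runs through C6, C8, C2 and C3 and closes back on C9. The reactant has its double bonds at C8-C6 and C3-C2. C8 carries the dimethylamide group, and C6, C2 and C3 carry one hydrogen each.

B: How far apart are the old silicon site and the new one?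

A: C9 and C3 are bonded to each other, so the silyl group passes to the neighbouring ring carbon.

B: What does that leave at C9 and C3?

A: C3 becomes the saturated ring carbon, with the silyl group and its hydrogen on it. C9 keeps its hydrogen and has to take up a double bond.

B: Which one?

A: C9-C6 rises to a double bond. C8-C6 drops to a single bond, and C2-C8 rises to a double bond. C3-C2 drops to a single bond.

B: So both double bonds of the ring shift by one position?

A: Yes, and the ring keeps all five of its atoms. C8 stays doubly bonded, to C2 in the product.

B: Is the dimethylamide group touched?

A: Its bonds stay as drawn in both structures, and so do the three hydrogens on silicon.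

B: Then reactant and product are isomers. How high is the pass between them?

A: No structure was relaxed in a solvent: each number there rests on single points at the gas-phase geometries and is set against the gas phase; energies are electronic, at B3LYP-D3(BJ)/def2-SVP, the barrier counted from the minimum at the reactant end of the path; 0.5 kcal/mol or less counts as about the same. In the calculation, the silyl shift from C9 to C3 has a barrier of 13.9 kcal/mol in the gas phase.

B: Acetonitrile lowers the barrier by 0.3 kcal/mol in the conductor-like model and lowers it by 0.1 kcal/mol in SMD: both count as about the same as in the gas phase.

A: Toluene lowers the barrier by 0.2 kcal/mol in the conductor-like model and leaves it unchanged to the tenth of a kcal/mol in SMD: both count as about the same as in the gas phase.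

B: Between the two solvents in the conductor-like model the barrier differs by 0.1 kcal/mol, which counts as about the same.

A: By charge is meant the IAO charge.

B: The labelled atoms as drawn are the silicon Si5 and the ring carbons C9, C3, C2, C8 and C6, and at them Si5-C3 forms, Si5-C9 breaks, C9-C6 rises to a double bond, C2-C8 rises to a double bond, C3-C2 drops to a single bond and C8-C6 drops to a single bond.

A: At the transition state the labelled atoms bear about as much charge, signs aside, as at the reactant end of the path. Take 100 steps computed alike whose labelled atoms bear about as much charge, signs aside, at the transition state: acetonitrile in the conductor-like model lowers the barrier in 51 of them, leaves it about the same in 33 and raises it in 16; this step is among the 33 with about the same barrier; in SMD acetonitrile leaves this step's barrier about the same.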